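How far has the new bond between the chain ends come at the transition state of this step, and how high is the barrier? The step as drawn is `C1CC([C:1](/[CH:9]=[CH:4]\[CH:5]=[CH2:2])=[CH:6]/[CH:8]=[CH2:7])C1>>C1CC([C:1]2=[CH:9]/[CH:4]=[CH:5]\[CH2:2][CH2:7]/[CH:8]=[CH:6]\2)C1`. On the left stands an open chain of eight carbon atoms with four double bonds, running C2, C5, C4, C9, C1, C6, C8, C7. A cyclobutyl group is attached to C1, an inner atom of that chain. On the right the chain has become an eight-membered ring that still carries the cyclobutyl group. Both ends of the chain are methylene carbons, C2 and C7, and the one bond that forms joins them: C2-C7 closes the ring. No bond breaks. The double bonds shift along the chain as well. C2-C5 drops to a single bond, C4-C9 drops to a single bond, C1-C6 drops to a single bond and C8-C7 drops to a single bond. C5-C4 rises to a double bond, C9-C1 rises to a double bond and C6-C8 rises to a double bond.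

The step drawn here, read from left to right, is an 8 pi electrocyclic ring closure of an octatetraene. The barrier is counted from the lowest conformer of the tetraene; the reactant end of the computed path is a coiled form of the chain that lies above that conformer, so a height counted from that end is smaller and is not the barrier of the reaction.

How long is the forming bond at the transition state? The optimised saddle point shows C2-C7 measuring 2.32 Å at the transition state, to be set beside C2-C7 measuring 1.53 Å at the product end of the path. How much of its change has this bond made, and what are the bonds along the chain doing at that point? Charges are IAO charges and bond orders are Wiberg bond orders in the IAO basis, at B3LYP-D3(BJ)/def2-SVP. C2-C7 stands at 31% of its change in bond order at the transition state. Of the outer double bonds of the chain, the calculation has C2-C5 with a bond order of 1.54 and C8-C7 with a bond order of 1.54. The inner double bonds show C4-C9 with a bond order of 1.51 and C1-C6 with a bond order of 1.47. The bonds drawn single on the left have C5-C4 with a bond order of 1.34, C9-C1 with a bond order of 1.31 and C6-C8 with a bond order of 1.34.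

What does the charge on the two chain ends do between the reactant end of the path and the transition state? One end has C2 with a charge of -0.27 e at the reactant end of the path and C2 with a charge of -0.24 e at the transition state. The other end has C7 with a charge of -0.28 e at the reactant end of the path and C7 with a charge of -0.25 e at the transition state.

Where between reactant and product does the saddle point lie? This is an early transition state.

How high is the climb, and where does the step end? What follows is electronic energy at ωB97M-V/def2-TZVP on geometries from B3LYP-D3(BJ)/def2-SVP in the gas phase, with each barrier counted from the reactant at its lowest located minimum, wherever nothing else is named. For the climb the calculation gives a barrier that comes to 18.6 kcal/mol above the reactant at its lowest located minimum, in electronic energy at ωB97M-V/def2-TZVP//B3LYP-D3(BJ)/def2-SVP in the gas phase. The step ends with a -15.2 kcal/mol reaction energy between the reactant and the product, each at its lowest located minimum, in electronic energy at ωB97M-V/def2-TZVP//B3LYP-D3(BJ)/def2-SVP in the gas phase.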